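How high is the barrier in `F[C:4](=[CH:3]/[CH3:7])/[CH:1]=[CH:6]/F>>F/[C:4]([CH:3]=[CH2:7])=[CH:1]/[CH2:6]F`, and what does its transition state look like?

The forecaster pictured a curled carbon chain whose two ends would come together around the travelling hydrogen. Hold on to that image, and let us read the drawing slowly, atom by atom. On the left, C7 is a methyl carbon joined to C3. C3 is double-bonded to C4, and C4 carries a fluorine and is joined by a single bond to C1. C1 is double-bonded to C6, which carries the second fluorine. On the right, C7 is a terminal methylene carbon and C6 is a saturated carbon bearing fluorine and the former H7. The H7-C7 bond breaks and the H7-C6 bond forms. Along the chain, C7-C3 rises to a double bond and C3-C4 drops to a single bond. C4-C1 rises to a double bond and C1-C6 drops to a single bond.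

As drawn, from left to right, this step is a [1,5]-sigmatropic hydrogen shift.

Now to the climb, and here you should follow the reasoning step by step. The forecaster reasoned that the main cost would be the stretching of both partial bonds as the hydrogen spans two carbons. It expected the reactant to pay a further small price as well. The extended form should be the lowest minimum, and the chain would have to fold about the C4-C1 single bond. The fluorine on C4 was thought to be largely a spectator. The fluorine on C6 should make the accepting carbon somewhat more electron-poor. The forecaster argued that this would assist hydrogen delivery modestly.

What about the balance between the two ends of the step? It reasoned that a vinylic fluorine would end up on a saturated carbon. It expected a methyl-substituted internal alkene to give way to a bare terminal methylene. The forecaster concluded that the step should be close to thermoneutral with a slight uphill lean. From that lean the forecaster inferred that the transition state would be essentially central. It expected the forming H7-C6 bond to be a little shorter than the breaking H7-C7 bond. It expected both to be stretched well beyond a normal carbon-hydrogen bond.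

With that reasoning in hand, we can turn to the calculation, and one convention comes before any energy: what follows is free energy (harmonic, 1 atm) at ωB97M-V/def2-TZVP on geometries from B3LYP-D3(BJ)/def2-SVP in the gas phase, with each barrier counted from the reactant at its lowest located minimum, wherever nothing else is named.

For the step as drawn, the calculation arrives at a barrier of 38.6 kcal/mol at ωB97M-V/def2-TZVP//B3LYP-D3(BJ)/def2-SVP in the gas phase, in free energy (harmonic, 1 atm), above the reactant at its lowest located minimum. The blind forecast of 38.0 kcal/mol for the barrier in free energy (harmonic, 1 atm) above the reactant at its lowest located minimum at ωB97M-V/def2-TZVP//B3LYP-D3(BJ)/def2-SVP in the gas phase turned out 0.6 kcal/mol too low, which counts as a hit. Next comes a 4.0 kcal/mol reaction energy at ωB97M-V/def2-TZVP//B3LYP-D3(BJ)/def2-SVP in the gas phase, in free energy (harmonic, 1 atm), between the reactant and the product, each at its lowest located minimum.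

Now the bonds that change, and again one convention is needed. By bond order is meant the Wiberg bond order in the IAO basis, by charge the IAO charge, at B3LYP-D3(BJ)/def2-SVP. The optimised saddle point has a bond order of 0.46 for H7-C7 at the transition state beside a bond order of 0.46 for H7-C6. How far have these two bonds come? H7-C7 has covered 52% of the way to its product bond order, and H7-C6 has covered 49% of the way to its product bond order. The two forming and breaking bonds have made 51% of their change in bond order on average.

Then the shape of the transition state. The blind forecast that the transition state would be central holds: this is a central transition state. At the transition state, H7-C7 and H7-C6 are about equally far along, with a synchronicity of 0.97 at the transition state. The path has a single stage.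

You may also ask about the carbon chain itself. On the side of C7 the structure has a bond order of 1.39 for C7-C3 at the transition state and a bond order of 1.40 for C3-C4. On the side of C6 stand a bond order of 1.42 for C4-C1 and a bond order of 1.33 for C1-C6.

Last come the distances to the moving hydrogen, beginning at the carbon that gives it up. The path opens with H7-C7 at 1.10 Å at the reactant end of the path, and the saddle point has H7-C7 at 1.43 Å at the transition state. The forecast of 1.45 Å for H7-C7 turned out 0.02 Å too long, which counts as a hit.

On the receiving carbon, the path closes with H7-C6 at 1.10 Å at the product end of the path. The saddle point has H7-C6 at 1.43 Å at the transition state. The forecast of 1.40 Å for H7-C6 turned out 0.03 Å too short, which counts as a hit.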